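How high is the barrier of this step, and which of the numbers quoted for it is the barrier?

Start with the drawing: `C[C:4]([CH:1]=[CH2:2])=[CH2:8].O=C1C=CC(=O)[CH:7]=[C:3]1Br>>C[C:4]1=[CH:1][CH2:2][C@:3]2(Br)C(=O)C=CC(=O)[C@@H:7]2[CH2:8]1`. Look first at what sits on the reacting atoms. C3 carries the bromine and is bonded to one ring carbonyl carbon; C7 carries a hydrogen and is bonded to the other ring carbonyl carbon. C2 and C8 are the methylene ends of `[CH2:2]=[CH:1][C:4](=[CH2:8])C`, and the methyl group sits on C4, next to C8. The new bonds are C2-C3 and C8-C7. C2-C1 drops to a single bond, C4-C8 drops to a single bond, C3-C7 drops to a single bond, and C1-C4 rises to a double bond.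

The step drawn here, read from left to right, is a Diels-Alder reaction.

From these structures one would expect the two carbonyl groups to make the double bond between C3 and C7 a willing partner. The forecaster reasoned that the methyl group on C4 would help the reaction along. The forecaster expected the reaction to run downhill because two pi bonds would be exchanged for two sigma bonds. The forecaster thought that the brominated carbon and the ring fusion would reduce that release somewhat.

Before any figure, we need a convention: energies are given in electronic energy at ωB97M-V/def2-TZVP//B3LYP-D3(BJ)/def2-SVP in the gas phase and a barrier is counted from the separated molecules, unless something else is named. The path computed for this step runs through the exo saddle point. The calculation puts the saddle point at a barrier of 16.5 kcal/mol at ωB97M-V/def2-TZVP//B3LYP-D3(BJ)/def2-SVP in the gas phase, in electronic energy, above the separated molecules. The blind forecast of 14.0 kcal/mol for the barrier in electronic energy above the separated molecules at ωB97M-V/def2-TZVP//B3LYP-D3(BJ)/def2-SVP in the gas phase turned out 2.5 kcal/mol too low.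

Now take the kinds of energy one at a time. With zero-point energy included, the count stands at a barrier of 17.7 kcal/mol at ωB97M-V/def2-TZVP//B3LYP-D3(BJ)/def2-SVP in the gas phase, in electronic energy with zero-point energy, above the separated molecules.

The enthalpy of activation is the enthalpy of the transition state minus that of the starting molecules. For this step it comes to a barrier of 17.2 kcal/mol at ωB97M-V/def2-TZVP//B3LYP-D3(BJ)/def2-SVP in the gas phase, in enthalpy, above the separated molecules.

Free energy is the next kind, and here the harmonic treatment yields a barrier of 30.9 kcal/mol at ωB97M-V/def2-TZVP//B3LYP-D3(BJ)/def2-SVP in the gas phase, in free energy (harmonic, 1 atm), above the separated molecules. With the low modes treated after Grimme, the figure is a barrier of 31.5 kcal/mol at ωB97M-V/def2-TZVP//B3LYP-D3(BJ)/def2-SVP in the gas phase, in free energy (low modes after Grimme, 1 atm), above the separated molecules. Switching the standard state gives a barrier of 29.0 kcal/mol at ωB97M-V/def2-TZVP//B3LYP-D3(BJ)/def2-SVP in the gas phase, in free energy (harmonic, 1 M), above the separated molecules. Its counterpart with the Grimme treatment is a barrier of 29.7 kcal/mol at ωB97M-V/def2-TZVP//B3LYP-D3(BJ)/def2-SVP in the gas phase, in free energy (low modes after Grimme, 1 M), above the separated molecules.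

So far, every count began at the separated molecules. The two partners also form a complex, and that minimum at the reactant end of the path is a second starting point. From there, the electronic count is a barrier of 20.7 kcal/mol at ωB97M-V/def2-TZVP//B3LYP-D3(BJ)/def2-SVP in the gas phase, in electronic energy, above the complex of the two partners. The same start with the Grimme treatment gives a barrier of 22.5 kcal/mol at ωB97M-V/def2-TZVP//B3LYP-D3(BJ)/def2-SVP in the gas phase, in free energy (low modes after Grimme, 1 atm), above the complex of the two partners.

Now for where the step leads. The path has a -43.2 kcal/mol reaction energy at ωB97M-V/def2-TZVP//B3LYP-D3(BJ)/def2-SVP in the gas phase, in electronic energy, between the minima at the two ends of the path. The geometry method gives a -39.0 kcal/mol reaction energy at B3LYP-D3(BJ)/def2-SVP in the gas phase, in electronic energy, between the minima at the two ends of the path. The step shows a -47.4 kcal/mol reaction energy at ωB97M-V/def2-TZVP//B3LYP-D3(BJ)/def2-SVP in the gas phase, in electronic energy, between the separate, relaxed molecules of the two sides. The blind forecast of -30.0 kcal/mol for the reaction energy in electronic energy between the separate, relaxed molecules of the two sides at ωB97M-V/def2-TZVP//B3LYP-D3(BJ)/def2-SVP in the gas phase turned out 17.4 kcal/mol too high.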